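What could the forecaster see? The drawn structures, the list of bonds that change, and the method to be used. It saw no energy, no length and no bond order. I start from the same place.

The reactant is `[H]/N=N\CC(N)O`. With labels it reads `[H]/N=[N:3]\[CH2:1][CH:2](N)[OH:5]`. C1 is a methylene group. It is bonded to N3 on one side and to C2 on the other. C2 carries an amino group and the hydroxyl oxygen O5. N3 is doubly bonded to a second nitrogen, which bears a hydrogen.

The products are `[CH2:1]=[CH:2]N` and `[H]/N=[N:3]\[OH:5]`. I read off what must happen. O5-N3 forms. C1-N3 breaks. C2-O5 breaks. C2-C1 rises to a double bond. The hydroxyl group moves from carbon to nitrogen, and the carbon skeleton is set free as an enamine. The reacting atoms are N3, C1, C2 and O5, a ring of four atoms.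

Now the forecast. The forecaster reasoned that a ring this small should give poor orbital overlap, so that such a shift would normally be costly. It thought that several features would bring the cost down. The amino group was expected to push its lone pair toward C2 as the oxygen leaves, so that the oxygen could depart like a hydroxide. The forecaster pictured N3 as an electrophilic site that would accept the incoming oxygen. The bond from C1 to N3 was thought to be weak, and its electrons were expected to flow into the new pi bond between the carbons. The forecaster concluded that the barrier would stay high but should lie below that of a purely pericyclic shift. The forecaster argued that the help from the amino group would stretch the bond from C2 to O5 noticeably, while the new bond from O5 to N3 should still be longer than in the product. It judged that the bonds would be roughly midway in their change, so that the transition state should be central.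

I turn to the calculation, geometry before energy. I begin with the forming bond. The optimised saddle point has O5-N3 measuring 1.93 Å at the transition state, and the path ends with O5-N3 measuring 1.37 Å at the product end of the path. On this distance, the blind forecast of 1.95 Å for O5-N3 at the transition state was 0.02 Å too long, which counts as a hit.

Next the bond that lets the oxygen go. The path begins with C2-O5 measuring 1.42 Å at the reactant end of the path, and the saddle point shows C2-O5 measuring 2.16 Å at the transition state. The forecast of 2.05 Å for C2-O5 was 0.11 Å too short, which counts as a hit.

The third bond had no guess attached to it. I note it anyway. It starts as C1-N3 measuring 1.46 Å at the reactant end of the path and reaches C1-N3 measuring 1.99 Å at the transition state. The saddle point carries a single imaginary frequency of 640i cm-1.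

How far have the bonds come? I need a convention here: bond orders are Wiberg bond orders in the IAO basis and charges are IAO charges, at B3LYP-D3(BJ)/def2-SVP. Bond by bond, C2-O5 has made 77% of its change in bond order at the transition state, and C1-N3 has made 52% of its change in bond order. For the forming bond, O5-N3 has made 41% of its change in bond order. The carbon pair appears as C2-C1 with a bond order of 1.30. Over the set, the three forming and breaking bonds have made 57% of their change in bond order on average. As to where the saddle point lies on the path: the blind forecast that the transition state would be central holds: the transition state is central.

What does the oxygen carry while it is in transit? The charges show -0.55 e on O5 at the reactant end of the path and -0.70 e on O5 at the transition state. For the methylene carbon I find -0.18 e on C1 at the reactant end of the path and -0.33 e on C1 at the transition state.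

Only the energies remain. The convention for them: the level is M06-2X/def2-TZVP//B3LYP-D3(BJ)/def2-SVP in the gas phase and the energies are given in electronic energy, unless something else is named; a barrier is counted from the minimum at the reactant end of the path. Across the whole step, the two minima define a reaction energy in electronic energy between the minima at the two ends of the path at M06-2X/def2-TZVP//B3LYP-D3(BJ)/def2-SVP in the gas phase that comes to 26.0 kcal/mol. How high is the climb to the four-membered saddle point? The computed path has a barrier of 90.1 kcal/mol in electronic energy above the minimum at the reactant end of the path at M06-2X/def2-TZVP//B3LYP-D3(BJ)/def2-SVP in the gas phase. Against that value, the blind forecast of 38.0 kcal/mol for the barrier in electronic energy above the minimum at the reactant end of the path at M06-2X/def2-TZVP//B3LYP-D3(BJ)/def2-SVP in the gas phase was 52.1 kcal/mol too low.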